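`O=c1o[cH:6][cH:9][cH:1][cH:2]1.F[CH:5]=[CH2:3]>>O=C1O[C@@H:6]2[CH:9]=[CH:1][C@H:2]1[C@@H:5](F)[CH2:3]2` is the fluoro member; `O=c1o[cH:6][cH:9][cH:1][cH:2]1.Cc1ccc([CH:5]=[CH2:3])cc1>>Cc1ccc([C@H:5]2[C@@H:2]3C(=O)O[C@@H:6]([CH:9]=[CH:1]3)[CH2:3]2)cc1` is the 4-methylphenyl member. Taken from left to right as drawn, each of the two reactions is a Diels-Alder reaction of a 2-pyrone with an alkene.

Single change between the two structures: the group on C5, a fluorine atom in the fluoro member and a 4-methylphenyl ring in the 4-methylphenyl member. Left-hand side, for both: two separate molecules. One is the pyrone, a six-membered ring of five carbons and one oxygen, with a carbonyl on a carbon next to that ring oxygen. Going round from the carbonyl carbon, the ring runs through C2, C1, C9 and C6, and C6 is bonded to the ring oxygen. The other molecule is the alkene C5-C3, with C3 a methylene end and C5 carrying the group. Right-hand side, for both: one bridged molecule. The new bonds are C2-C5 and C6-C3. C5-C3 drops to a single bond. C2-C1 and C9-C6 each drop to a single bond, and C1-C9 rises to a double bond. As drawn, no bond is cut outright. The carbonyl carbon and the ring oxygen make up a bridge from C2 to C6 on the right-hand side. Now the group's place. In the fluoro member, the fluorine is bonded directly to C5 on each side, on an atom whose bonds change. In the 4-methylphenyl member, one ring carbon of the group is bonded directly to C5 on each side, and the methyl group sits further off, on the ring carbon opposite that one.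

Only the kind of energy changes; level and medium stay B3LYP-D3(BJ)/def2-SVP and the gas phase; reactants and products keep the structures optimised at B3LYP-D3(BJ)/def2-SVP, where their harmonic frequencies are computed as well; a difference of 1.0 kcal/mol or less is too close to call; above that, the lower reaction energy is the more negative or less positive one; for both members the reaction energy is taken between the separate, relaxed molecules of the two sides, right-hand side less left-hand side; the conditions behind a free energy are an ideal gas at 1 atm for each molecule, and 298.15 K; two molecules end as one in both reactions: translation and rotation are given up for vibration, a loss of entropy that the free energy counts and the electronic energy does not. In electronic energy, -27.1 kcal/mol is computed as the reaction energy of the fluoro member, -23.3 kcal/mol as that of the 4-methylphenyl member; the two differ by 3.8 kcal/mol, with the fluoro member the lower. In free energy the reaction energy of the fluoro member is -8.8 kcal/mol and that of the 4-methylphenyl member -4.6 kcal/mol; the fluoro member's reaction energy is the lower of the two, by 4.2 kcal/mol. The difference, the 4-methylphenyl member's reaction energy less the fluoro member's, is itself a reaction energy: that of a formal exchange, the 4-methylphenyl member's reaction run forwards and the fluoro member's run backwards. The shifts from electronic energy to free energy are +18.3 kcal/mol (the fluoro member) and +18.7 kcal/mol (the 4-methylphenyl member): the difference goes from +3.8 kcal/mol to +4.2 kcal/mol, a change of 0.4 kcal/mol. For this class the count runs over 168 pairs, which draw on 123 reactions: by size, reaction energies shift by 18.7 kcal/mol in the median and differences change by 0.3 kcal/mol; eight in ten differences change by no more than 0.7 kcal/mol; 118 pairs can be ranked in electronic energy, and in free energy the ranking is unchanged in 105, reversed in none and lost, as too close, in 13; this pair is one of the pairs counted for the class. On a further pair from this class, the difference in electronic energy is kept as the estimate in free energy, with 0.7 kcal/mol either way covering eight cases out of ten; the ranking is kept in 105 of 118 ranked pairs; a difference changes by 0.3 kcal/mol in the median, a reaction energy on its own shifts by 18.7 kcal/mol: at least twice as much; what is measured is the change of the kind of energy, not the error of the harmonic treatment. Carried over unchanged, this pair's difference would be off by 0.4 kcal/mol, within the 0.7 kcal/mol allowed; in electronic energy as in free energy, the lower reaction energy belongs to the fluoro member.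

How often such an estimate holds was counted on some computed cases of the class; for further cases it may hold less often.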